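`COC(=O)Oc1ccc(-[n:6]2[n:5][n:7][c:2](C)[n:4]2)cc1`

Notes to self on this step, so I can rebuild it from the drawing alone. No bond has to be made between atoms that start apart; two bonds have to break, C2-N7 and N6-N5. As drawn: `COC(=O)Oc1ccc(-[n:6]2[n:5][n:7][c:2](C)[n:4]2)cc1>>COC(=O)Oc1ccc([N-:6][N+:4]#[C:2]C)cc1.[N:5]#[N:7]`. As drawn, from left to right, this step is a loss of dinitrogen from a 2,5-disubstituted tetrazole to a nitrile imine.

Left side. The ring has five atoms, running N6, N5, N7, C2, N4 and back to N6. C2 carries the methyl group. N6 carries the aryl ring, and that ring holds the methyl carbonate group para to N6. Right side. N5 and N7 make up dinitrogen, drawn with a triple bond. N4 stays joined to N6 and to C2, so the other fragment is an open chain running from the aryl ring through N6, N4 and C2 to the methyl group. That chain has a formal minus charge on N6 and a formal plus charge on N4, and C2-N4 is drawn as a triple bond. Neither the methyl group nor the aryl ring with its carbonate is touched in the drawing. Cutting C2-N7 and N6-N5 splits the five-membered ring into those two fragments. Two things to pin down while walking the path: where the transition state comes, and how the two breaks are ordered.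

What follows is electronic energy at B3LYP-D3(BJ)/def2-SVP in the gas phase wherever nothing else is named, with each barrier counted from the minimum at the reactant end of the path. Bond orders are Wiberg bond orders in the IAO basis.

Atoms to watch are C2, N7, N6 and N5: 1% into the stretch of the path in which the bonds change, the electronic energy at B3LYP-D3(BJ)/def2-SVP in the gas phase stands at 11.0 kcal/mol above the minimum at the reactant end of the path; C2-N7 is 1.37 Å long (bond order 1.28), N6-N5 is 1.43 Å long (1.16).

Where does the transition state lie? The transition state comes at 60% of the stretch of the path in which the bonds change. The climb to it comes out as a 39.1 kcal/mol barrier in electronic energy above the minimum at the reactant end of the path at B3LYP-D3(BJ)/def2-SVP in the gas phase. Beside it stands a 46.8 kcal/mol barrier in electronic energy above the minimum at the reactant end of the path at ωB97M-V/def2-TZVP//B3LYP-D3(BJ)/def2-SVP in the gas phase. How far have the two breaking bonds come by then? The two breaking bonds have made 68% of their change in bond order at the transition state, on average: by that measure (under 40% early, over 60% late) it is late; where it lies on the way, in per cent of the stretch, is another measure.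

Do C2-N7 and N6-N5 break together or one after the other? Along the path C2-N7 lags behind N6-N5. At what point of the stretch is each bond half changed? N6-N5 is half changed at 31% of the stretch of the path in which the bonds change, and C2-N7 is half changed at 54% of that stretch. Along the path the bonds change in one stage.

Once more C2, N7, N6 and N5: 99% into the stretch of the path in which the bonds change, the electronic energy at B3LYP-D3(BJ)/def2-SVP in the gas phase stands at 26.3 kcal/mol above the minimum at the reactant end of the path; C2-N7 is 2.44 Å long (bond order 0.07), N6-N5 is 2.50 Å long (0.07). At 99% of that stretch the path is not yet at its end: the energy there lies 7.9 kcal/mol above the minimum at the product end of the path. The calculation gives a reaction energy of 18.4 kcal/mol in electronic energy between the minima at the two ends of the path at B3LYP-D3(BJ)/def2-SVP in the gas phase.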